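`COc1ccccc1[S@@:5](C)=O.C[C:9](=[O:7])[O:4][OH:8]`

Start at the reactant end of the path, with the two molecules as drawn. On one side is a sulfoxide: sulfur S5 carries a methyl group, one oxygen, and a benzene ring with a methoxy group on the neighbouring ring carbon. On the other side is a peracid: the carbonyl carbon C9 carries a methyl group, the doubly bonded oxygen O7 and the oxygen O4, and O4 is joined to O8, which carries the hydrogen H8. The whole change, with its labels, is `COc1ccccc1[S@@:5](C)=O.C[C:9](=[O:7])[O:4][OH:8]>>COc1ccccc1[S@@:5](C)(=O)=[O:8].C[C:9]([OH:7])=[O:4]`. As drawn, from left to right, this step is an oxidation of a sulfoxide to a sulfone by a peracid.

Any synthetic chemist can do the bookkeeping straight from this drawing. S5 picks up O8 as a second oxygen: S5-O8 forms. O8 gives up both of its old neighbours: O8-O4 breaks and O8-H8 breaks. H8 ends up on O7, where H8-O7 forms. That makes two bonds forming and two breaking. Around C9 the two oxygens swap jobs: C9-O7 drops to a single bond and O4-C9 rises to a double bond. The drawing says nothing about the sequence of these changes or what they cost in energy, and for that I turn to the calculation.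

Two conventions come ahead of any numbers. The level is B3LYP-D3(BJ)/def2-SVP in the gas phase and the energies are given in electronic energy, unless something else is named; a barrier is counted from the complex of the two partners. By bond order is meant the Wiberg bond order in the IAO basis, by charge the IAO charge.

The atoms to watch are O8, which trades O4 for S5, and H8, which moves from O8 to O7. In the calculation, at 27% of the stretch of the path in which the bonds change the electronic energy at B3LYP-D3(BJ)/def2-SVP in the gas phase is 12.4 kcal/mol above the complex of the two partners, with S5-O8 at 2.20 Å (bond order 0.26), H8-O7 at 1.75 Å (0.10), O8-H8 at 1.00 Å (0.75), O8-O4 at 1.71 Å (0.62).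

Where does the transition state lie? The transition state lies at 38% of the stretch of the path in which the bonds change. How high is that point? The climb comes out as a 13.2 kcal/mol barrier in electronic energy above the complex of the two partners at B3LYP-D3(BJ)/def2-SVP in the gas phase. Beside it stands a 21.7 kcal/mol barrier in electronic energy above the complex of the two partners at ωB97M-V/def2-TZVP//B3LYP-D3(BJ)/def2-SVP in the gas phase.

How far have the bonds come at the transition state? The four forming and breaking bonds have made 24% of their change in bond order at the transition state, on average: by that measure (under 40% early, over 60% late) it is early; where it lies on the way, in per cent of the stretch, is another measure. Which of the two new bonds has come further there? At the transition state, S5-O8 is further along than H8-O7. And which of the two breaking bonds? At the transition state, O8-H8 is less advanced than O8-O4.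

Do the bonds change together or one after the other? Along the path S5-O8 lags behind O8-O4, and along the path S5-O8 changes before H8-O7. Along the path O8-H8 and H8-O7 change together. Along the path the bonds change in one stage.

Where does each bond reach the middle of its change? O8-O4 reaches half of its change at 39% of the stretch of the path in which the bonds change, and S5-O8 reaches half of its change at 57% of that stretch. H8-O7 reaches half of its change at 89% of that stretch, and O8-H8 reaches half of its change at 89% of that stretch.

Now look at H8-O7 and O8-H8 once more, along with the bonds around O8. On the computed path, at 99% of the stretch of the path in which the bonds change the electronic energy at B3LYP-D3(BJ)/def2-SVP in the gas phase is 29.9 kcal/mol below the complex of the two partners, with S5-O8 at 1.59 Å (bond order 1.03), H8-O7 at 1.10 Å (0.64), O8-H8 at 1.55 Å (0.19), O8-O4 at 2.36 Å (0.02). At 99% of that stretch the path is not yet at its end: the energy there lies 32.0 kcal/mol above the minimum at the product end of the path. The whole step has a reaction energy of -61.9 kcal/mol in electronic energy between the minima at the two ends of the path at B3LYP-D3(BJ)/def2-SVP in the gas phase. The def2-SVP basis is too small for the bonds of oxidised sulfur. On the same geometries the more reliable ωB97M-V/def2-TZVP gives this step a reaction energy of -76.3 kcal/mol.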